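`c1ccc([N+:7](=[CH2:6])[O-:5])cc1.C[CH:9]=[CH2:4]>>C[C@H:9]1[O:5][N:7](c2ccccc2)[CH2:6][CH2:4]1`

`c1ccc([N+:7](=[CH2:6])[O-:5])cc1.CO[CH:9]=[CH2:4]>>CO[C@H:9]1[O:5][N:7](c2ccccc2)[CH2:6][CH2:4]1`

One class holds both reactions shown: taken from left to right as drawn, either one is a 1,3-dipolar cycloaddition of a nitrone to an alkene.

Same in both reactions: the left-hand side holds the nitrone `[CH2:6]=[N+:7]([O-:5])c1ccccc1`, where N7 carries the phenyl ring, a double bond to the methylene carbon C6, a single bond to O5 and a positive formal charge, and O5 carries the negative one. Its partner on the left is an alkene with a methylene end, C4, and a substituted end, C9: `[CH2:4]=[CH:9]C` in the methyl member, `[CH2:4]=[CH:9]OC` in the methoxy member. The right-hand side is one molecule in each case, `C[C@@H:9]1[CH2:4][CH2:6][N:7](c2ccccc2)[O:5]1` for the methyl member and `CO[C@@H:9]1[CH2:4][CH2:6][N:7](c2ccccc2)[O:5]1` for the methoxy member, with a five-membered ring running O5, N7, C6, C4, C9 and no formal charges. Two bonds are new there: C6-C4 forms, and O5-C9 forms. Two double bonds are gone: C6-N7 drops to a single bond, and C4-C9 drops to a single bond. The one changed group is the substituent on C9, methyl in one member and methoxy in the other, attached through its oxygen. It sits directly on an atom whose bonds change, on both sides: on the alkene carbon at the left, and on the ring carbon bonded to O5 and C4 at the right.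

Reaction energies are ranked with their signs, the more negative being the lower, and not ranked at 1.0 kcal/mol or less apart; the same structures, those optimised at B3LYP-D3(BJ)/def2-SVP, are used at both levels; neither the kind of energy nor the medium changes: each number is an electronic reaction energy in the gas phase; a reaction energy is, for both members, the difference between the separate, relaxed molecules of the two sides, left-hand side subtracted from right-hand side.

At M06-2X/def2-TZVP the reaction energy of the methyl member is -40.2 kcal/mol and that of the methoxy member -42.2 kcal/mol: a difference of 2.0 kcal/mol, and the methoxy member lies lower.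

Taken at ωB97M-V/def2-TZVP, the reaction energy is -41.0 kcal/mol in the methyl member's case and -43.4 kcal/mol in the methoxy member's; the two differ by 2.4 kcal/mol, with the methoxy member the lower.

Subtracting the methyl member's reaction energy from the methoxy member's gives the energy of a formal exchange: the methoxy member's reaction forwards, the methyl member's backwards.

Between M06-2X/def2-TZVP and ωB97M-V/def2-TZVP the shifts in reaction energy are -0.8 kcal/mol for the methyl member, -1.2 kcal/mol for the methoxy member; the difference reads -2.0 kcal/mol at M06-2X/def2-TZVP and -2.4 kcal/mol at ωB97M-V/def2-TZVP and so changes by 0.4 kcal/mol.

Within the class (534 counted pairs from 643 reactions), the median shift of a reaction energy is 1.7 kcal/mol in size, the median change of a difference 0.3 kcal/mol; eight in ten differences change by 0.6 kcal/mol or less; of 381 pairs with a lower member at M06-2X/def2-TZVP, that member is still the lower at ωB97M-V/def2-TZVP in 357, the other one in none, and the call is too close in 24; this pair was itself counted for the class.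

On a further pair from this class, the difference at M06-2X/def2-TZVP serves as the estimate at ωB97M-V/def2-TZVP, to within 0.6 kcal/mol eight times out of ten; in 357 of the 381 ranked pairs the lower member stays the same; for a single reaction energy the median shift is 1.7 kcal/mol: at least twice a difference's 0.3 kcal/mol; whether either level is right in itself, these counts do not say.

Held against that rule, this pair's difference changes by 0.4 kcal/mol, within the rule's 0.6 kcal/mol; and the methoxy member keeps the lower reaction energy from M06-2X/def2-TZVP to ωB97M-V/def2-TZVP.

How often such an estimate holds was counted on some computed cases of the class; for further cases it may hold less often.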